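On seeing `COCC[CH:3]=[O+:8][BH3-:4]>>COCC[CH2:3][O:8][BH2:4]`, the forecaster thought of an oxygen already tied to boron. As drawn, from left to right, this step is a hydride shift from boron to carbon in the Lewis adduct of a borane and a carbonyl compound. In the drawing on the left, O8 is bonded to both B4 and C3, and B4 carries H4. C3 carries one hydrogen and a chain of two methylene groups that ends in a methoxy group. On the right, the former H4 stands on C3. H4-C3 forms and B4-H4 breaks, while C3-O8 drops to a single bond.

The forecaster pictured H4 crossing from B4 to C3 within one molecule. It reasoned that the dative link between oxygen and boron would turn into a covalent one. The forecaster mistakenly judged the methoxy group too far away to reach boron; the chain is long enough, though boron in the adduct has no vacant site to bind it. To the forecaster, the chain would exert only a mild inductive effect. C3 was expected to be an ordinary aldehyde-like carbon that coordination to boron would already activate. The forecaster argued that the step would release much energy because a weak boron-hydrogen bond and a carbon-oxygen pi bond would be traded for a strong carbon-hydrogen bond and a strong boron-oxygen single bond. The forecaster reasoned that H4 would have to bend out of the coordination plane at boron and approach C3 roughly perpendicular to the former pi system. That motion should still cost energy, and the forecaster expected a real barrier. With so much energy to release, the transition state should be early. B4-H4 should then be stretched only a little, and H4-C3 should still be long. From these thoughts the forecaster inferred one figure for the barrier and one distance for each of these two bonds.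

The calculation locates a transition state with a single imaginary frequency of 258i cm-1. Along the path the bonds change in one stage. For the energies, energies are given in enthalpy at ωB97M-V/def2-TZVP//B3LYP-D3(BJ)/def2-SVP in the gas phase, unless something else is named, and a barrier is counted from the reactant at its lowest located minimum. From one side of the step to the other the calculation gives a -35.3 kcal/mol reaction energy in enthalpy between the separate, relaxed molecules of the two sides at ωB97M-V/def2-TZVP//B3LYP-D3(BJ)/def2-SVP in the gas phase. Between reactant and transition state lies a barrier in enthalpy above the reactant at its lowest located minimum at ωB97M-V/def2-TZVP//B3LYP-D3(BJ)/def2-SVP in the gas phase that comes to 12.4 kcal/mol. The blind forecast of 12.0 kcal/mol for the barrier in enthalpy above the reactant at its lowest located minimum at ωB97M-V/def2-TZVP//B3LYP-D3(BJ)/def2-SVP in the gas phase lies 0.4 kcal/mol under the calculated value and counts as a hit.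

Turning to the bond that breaks, the path has B4-H4 measuring 1.22 Å at the reactant end of the path and B4-H4 measuring 1.24 Å at the transition state. The forecast of 1.35 Å for B4-H4 is 0.11 Å longer than the calculated value. On the carbon side the path has H4-C3 measuring 1.11 Å at the product end of the path and H4-C3 measuring 2.11 Å at the transition state. The forecast of 1.45 Å for H4-C3 is 0.66 Å shorter than the calculated value.

For how far the bonds have come, by bond order is meant the Wiberg bond order in the IAO basis, by charge the IAO charge, at B3LYP-D3(BJ)/def2-SVP. The two bonds drawn as changing show an H4-C3 bond order of 0.06 at the transition state and a B4-H4 bond order of 0.88. Around O8 the structure shows a C3-O8 bond order of 1.54 and a B4-O8 bond order of 0.55. The atom in transit has a charge of -0.02 e on H4 at the reactant end of the path and a charge of -0.03 e on H4 at the transition state. Boron has a charge of -0.25 e on B4 at the reactant end of the path and a charge of -0.20 e on B4 at the transition state. The receiving carbon has a charge of 0.29 e on C3 at the reactant end of the path and a charge of 0.33 e on C3 at the transition state. Of the stretching of the two forming and breaking bonds in the imaginary mode, H4-C3 makes up 99%, and of the stretching of the two forming and breaking bonds in the imaginary mode, B4-H4 makes up 1%. The calculation also yields a synchronicity of 0.55 at the transition state. H4-C3 has made 3% of its change in bond order at the transition state, and B4-H4 has made 8% of its change in bond order. On average the two forming and breaking bonds stand at 6% of their change in bond order. The blind forecast that the transition state would be early holds: the transition state is early.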